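The question is which bonds change in `CC(C)(C)O[C:8]1=[C:7](C)[N:6](C)[C:2](=[O:4])[C:3]1=O>>CC(C)(C)O[C:8](/[C:7](C)=[N:6]/C)=[C:3]=O.[C-:2]#[O+:4]` and what barrier the step carries. The reactant `C[C:7]1=[C:8](OC(C)(C)C)[C:3](=O)[C:2](=[O:4])[N:6]1C` has a tert-butoxy group on C8, a methyl group on C7, a methyl group on N6 and a carbonyl oxygen on each of C2 and C3. As drawn, from left to right, this step is a loss of carbon monoxide from a pyrrole-2,3-dione to an imidoylketene. The ring of this reactant has five atoms, running from C8 through C7, N6, C2 and C3 back to C8. C8 and C7 share a carbon-carbon double bond, and N6 is an amide nitrogen bonded to the carbonyl carbon C2, which bears O4. C2-C3 joins the two carbonyl carbons, and C3 is also bonded to C8. Two ring bonds break, N6-C2 and C2-C3, and both end at C2. No bond to the tert-butoxy group or to either methyl group changes. C2 and O4 depart as one unit, carbon monoxide `[C-:2]#[O+:4]`: C2-O4 rises to a triple bond, with a formal negative charge on C2 and a formal positive charge on O4. The other product is the open chain `C/[N:6]=[C:7](\C)[C:8](=[C:3]=O)OC(C)(C)C`, which has no ring. In it N6-C7 rises to a double bond, an imine with its methyl groups on N6 and C7. C3-C8 rises to a double bond and C8-C7 drops to a single bond. C3 now bears its oxygen and its double bond to C8 as a ketene, and C8 bears the tert-butoxy group and the imine carbon C7. Counted from the reactant at its lowest located minimum: electronic energies, gas phase, geometries from B3LYP-D3(BJ)/def2-SVP throughout. This step's barrier reads 52.4 kcal/mol at B3LYP-D3(BJ)/def2-SVP and 48.3 kcal/mol at ωB97M-V/def2-TZVP, a move by -4.1 kcal/mol. The class's own record, 84 steps computed alike: a median move of -2.6 kcal/mol, eight of ten from -3.9 kcal/mol to -1.6 kcal/mol: this step lies under the lower end of that span. Add the class's median to a barrier at B3LYP-D3(BJ)/def2-SVP: in eight of ten or more of these steps the sum lay within 1.3 kcal/mol of the barrier at ωB97M-V/def2-TZVP; on a next step of the class allow for as much. For this step the sum did not come within the allowance: 49.8 kcal/mol, 1.5 kcal/mol from its barrier at ωB97M-V/def2-TZVP.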